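A: The forecaster saw the structures and the bonds that change, and it saw no number of the calculation: no energy, no length, no geometry of the transition state.

B: Which structures?

A: The step as drawn is `[C@H]1(C(C)(O[c:3]2[cH:1][cH:7]ccc2[C@@H]1N(S(=O)(CC)=O)C)C)O.[CH3:5]>>O1C(C)(C)[C@H]([C@H](C2[C:3]1[C@@H:1]([CH3:5])[CH:7]=CC=2)N(C)S(=O)(CC)=O)O`.

A: As drawn, the step is an attack of a small carbon radical on a carbon of a six-membered aromatic ring.

B: Read me the substrate.

A: It has a benzene ring fused to a six-membered ring. That second ring holds the ring oxygen, a carbon with two methyl groups, a carbon with a hydroxyl group and a carbon bearing the sulfonamide nitrogen. C1 carries a hydrogen and is bonded to C3 and C7, while C3 carries the ring oxygen. C1-C5 forms. In the product, C1-C3 and C7-C1 are drawn as single bonds, and C3 is drawn with the unpaired electron.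

B: What did the forecaster make of that?

A: The forecaster reasoned that addition at C1 would place substantial spin density on C3. It expected the oxygen lone pair to give that adduct radical some stabilisation. It thought the methyl radical nearly neutral in polarity, so it expected no strong push from the ring either way.

B: And for the barrier?

A: The forecaster assumed plain benzene as its reference and expected only a slight lowering from the stabilised adduct. The forecaster judged C1 open to attack, since the sulfonamide-bearing carbon and the gem-dimethyl group should lie well away from it. It also expected dispersion attraction with so large a substrate to give a slight further lowering.

B: And the forming bond?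

A: The forecaster pictured an early transition state and inferred its C1-C5 separation from that.

B: Now the calculation. What stands behind it?

A: Values are gas-phase electronic energy, measured from the isolated molecules. The origin of both geometries and energies is OrbMol v2, a neural network potential.

B: How high is the climb?

A: The calculation arrives at a barrier that comes to 7.0 kcal/mol. The blind guess of 7.5 kcal/mol for the barrier ended up 0.5 kcal/mol too high. The barrier belongs to one starting conformer.

B: And the two sides of the step?

A: The step comes with a reaction energy of -19.8 kcal/mol between the isolated, relaxed molecules of both sides.

B: What do the ring bonds at C1 look like?

A: The structures show C1-C3 of length 1.40 Å at the reactant end and C7-C1 at 1.38 Å in the path's first minimum. Then come C1-C3 at 1.42 Å at the transition state and C7-C1 at 1.40 Å in the transition structure. Then come C1-C3 at 1.50 Å at the path's product end and C7-C1 at 1.50 Å at the path's product end.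

B: And the new bond itself?

A: The optimised structures have C1-C5 of length 1.54 Å at the product end of the path and C1-C5 at 2.20 Å at the transition state. The forecast of 2.29 Å for C1-C5 was 0.09 Å too long. The potential mimics ωB97M-V/def2-TZVPD. To match DFT on steps of this kind, the energy of the separated reactants was raised by four tenths of a kcal/mol.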